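`C[Si](C)(C)[C@@H:5]1[C:2](=O)[CH:9]=[C:3]1F>>C[Si](C)(C)/[CH:5]=[C:3](\F)[CH:9]=[C:2]=O`

`COC[C:3]1=[CH:9][C:2](=O)[C@@H:5]1[Si](C)(C)C>>COC/[C:3]([CH:9]=[C:2]=O)=[CH:5]\[Si](C)(C)C`

The two reactions drawn here belong to one class: read from left to right, each is an electrocyclic ring opening of a cyclobutenone to a vinylketene.

The fluoro member and the methoxymethyl member share one reacting core. Each reactant is a four-membered ring holding a ketone and one ring double bond, and each carries a trimethylsilyl group on its only saturated ring carbon. In both members that saturated carbon is C5, which also bears a hydrogen; the carbonyl carbon is C2, the ring methine is C9, and C3 is the remaining ring carbon, doubly bonded to C9. C2-C5 breaks. No bond forms. C2-C9 rises to a double bond, C3-C5 rises to a double bond, and C9-C3 drops to a single bond. The one group that is changed sits on C3: a fluorine atom in the fluoro member, a methoxymethyl group in the methoxymethyl member. C3 is no end of the breaking bond. It stands next to C5, one end of that bond, and both of its ring bonds change their order. Each product is an open-chain vinylketene, the chain running from oxygen through C2, C9 and C3 to C5, with the changed group still on C3 and the trimethylsilyl group still on C5.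

Every barrier below is an electronic energy at B3LYP-D3(BJ)/def2-SVP; both media are asked on one set of geometries, optimised in the gas phase; a gap is called only where it is larger than 1.0 kcal/mol; both members' barriers are counted from the reactant at its lowest located minimum. The fluoro member comes to a barrier of 20.8 kcal/mol in the gas phase, the methoxymethyl member to one of 26.0 kcal/mol; between the two lies a gap of 5.2 kcal/mol, the fluoro member being the lower. The fluoro member's barrier stands at 21.7 kcal/mol and the methoxymethyl member's at 26.9 kcal/mol in a conductor-like polarizable continuum model of toluene: the fluoro member has the lower one, by 5.2 kcal/mol. The barriers move by +0.9 kcal/mol for the fluoro member and by +0.9 kcal/mol for the methoxymethyl member between the gas phase and the conductor-like model of toluene: taken as the methoxymethyl member's barrier less the fluoro member's, the gap is +5.2 kcal/mol before the change and after, no move to the tenth. Taking the counted pairs of the class together, 350 pairs of 307 reactions, the sizes of the moves have these medians: 0.8 kcal/mol for a barrier, 0.2 kcal/mol for a gap; for eight of ten gaps the move is 0.4 kcal/mol or less; among the 237 pairs with a called gap in the gas phase the order is the same in the conductor-like model of toluene for 224, the other way round for none and too close to call for 13; this pair is among those counted. Where a further pair of the class comes in, what the gap is in the gas phase serves as the estimate in the conductor-like model of toluene, and 0.4 kcal/mol is what eight of ten keep within; a barrier by itself moves by 0.8 kcal/mol in the median, at least twice as far as a gap (0.2 kcal/mol); the 0.4 kcal/mol comes from the spread of the gaps' moves and holds nothing of the error of the continuum model. The gap of this pair moves by 0.0 kcal/mol, which lies within the 0.4 kcal/mol of eight in ten; the fluoro member has the lower barrier in the gas phase and in the conductor-like model of toluene alike: the order holds.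

How often such an estimate holds was counted on some computed cases of the class; for further cases it may hold less often.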